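What actually changes at the atoms in this step, and how far does its barrier depend on the calculation behind it?

Begin with the groups on the reacting atoms in `C[O:7][C@H:3](N)[O:9][C:6]#N>>N[CH:3]=[O:9].C[O:7][C:6]#N`. C3 is a stereocentre and bears a hydrogen, an amino group and two oxygens, O7 and O9. O7 carries a methyl group, which makes it a methoxy oxygen. O9 carries C6, and C6 is the carbon of a cyano group, joined to its nitrogen by a triple bond. Each of the two oxygens stands between C3 and a second carbon: O7 between C3 and the methyl carbon, O9 between C3 and C6. The reactant is a single neutral molecule with no formal charges, and the same is true of both products.

What is called its class here: steps of two public data sets, computed anew, whose bonds form, break and change in order between the same elements and in the same pattern as this one's.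

Four bonds change, all of them among C3, O7, O9 and C6. O7-C6 forms, giving the methoxy oxygen the cyano carbon as a new neighbour. O9-C6 breaks, which takes the cyano group away from O9. C3-O7 breaks too, which takes the methoxy group away from C3. C3-O9 rises to a double bond. The amino group, the hydrogen on C3, the methyl group and the triple bond of the cyano group stand outside these changes. At the saddle point the reacting atoms C3, O7, C6 and O9 form a ring of four atoms.

The single reactant gives two molecules. In formamide, `N[CH:3]=[O:9]`, C3 now bears a double bond to O9, and its stereocentre is gone. In methyl cyanate, `C[O:7][C:6]#N`, O7 now bears the cyano carbon C6.

Gas phase, electronic energies, barriers from the minimum at the reactant end of the path; the geometries come from B3LYP-D3(BJ)/def2-SVP.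

This step's barrier is 57.0 kcal/mol at M06-2X/def2-TZVP and 54.4 kcal/mol at ωB97M-V/def2-TZVP: it moves by -2.6 kcal/mol.

Among the 112 steps of its class computed alike the median move is -3.6 kcal/mol; between -5.0 kcal/mol and -2.8 kcal/mol lie eight of ten: this step lies over the upper end of that span.

What to allow for on a next step of this class computed alike: 1.4 kcal/mol around the barrier at M06-2X/def2-TZVP with the class's median added, as in eight of ten or more of these steps.

For this step the sum is 53.4 kcal/mol and the barrier at ωB97M-V/def2-TZVP 54.4 kcal/mol: 1.0 kcal/mol apart, within the allowance; the allowance is the longer of the span's two sides, so a step beyond the span's nearer end can still lie within the allowance; with nothing added the two barriers lie 2.6 kcal/mol apart; this step is itself among the 112 steps counted.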